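In `COC(=O)C[N+:6]([BH3-:8])=[CH2:1]>>COC(=O)C[N:6]([BH2:8])[CH3:1]`, H8-C1 has to be made and B8-H8 has to be broken. Both bonds involve H8, and the structures can be checked against that. On the left, H8 is one of three hydrogens on B8, and C1 carries two hydrogens. On the right, B8 keeps two hydrogens and C1 holds three. C1-N6 is drawn double on the left and drops to a single bond on the right. The formal charges change as well: a plus on N6 and a minus on B8 on the left, none on the right. The ester group stands on N6 through a methylene carbon, and its bonds are drawn alike at the two ends.

As drawn, from left to right, this step is a hydride shift from boron to carbon in the Lewis adduct of a borane and an imine. The step starts from the Lewis adduct of the borane and the imine, and the B-N bond stays; the saddle point and the path are computed here for that adduct alone, in the gas phase.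

The drawing settles none of what comes next. Which energy is meant, and counted from which point? How high does the saddle point stand? Does that height depend on the level applied to fixed geometries? And where does the path end in energy?

A height needs its terms named. Unless the sentence names something else, read every energy as electronic energy at ωB97M-V/def2-TZVP on geometries from B3LYP-D3(BJ)/def2-SVP in the gas phase and every barrier as measured from the reactant at its lowest located minimum. To get H8 from B8 to C1, the adduct has to clear a 26.1 kcal/mol barrier at ωB97M-V/def2-TZVP//B3LYP-D3(BJ)/def2-SVP in the gas phase, in electronic energy, above the reactant at its lowest located minimum.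

A sceptic asks for a second opinion on the same structures. What happens when the geometries stay as they are and the level is exchanged? The barrier in electronic energy above the reactant at its lowest located minimum in the gas phase, always with the saddle point and the minima on both sides as optimised at B3LYP-D3(BJ)/def2-SVP, comes to 27.9 kcal/mol at B3LYP-D3(BJ)/def2-SVP, 27.6 kcal/mol at B3LYP-D3(BJ)/def2-TZVP, 26.5 kcal/mol at ωB97X-D/6-311+G(d,p), 27.2 kcal/mol at ωB97X-D/def2-SVP and 26.1 kcal/mol at ωB97M-V/def2-TZVP.

Each value can then be set against the level that supplied the geometries. For the first of these comparisons, with B3LYP-D3(BJ)/def2-SVP as the reference, B3LYP-D3(BJ)/def2-TZVP//B3LYP-D3(BJ)/def2-SVP moves the barrier, counted from the reactant at its lowest located minimum, by no more than 0.3 kcal/mol, in electronic energy in the gas phase: the two values count as about the same. For the second, with B3LYP-D3(BJ)/def2-SVP as the reference, ωB97X-D/def2-SVP//B3LYP-D3(BJ)/def2-SVP moves the barrier, counted from the reactant at its lowest located minimum, by no more than 0.7 kcal/mol, in electronic energy in the gas phase: the two values count as about the same. For the third, with B3LYP-D3(BJ)/def2-SVP as the reference, ωB97X-D/6-311+G(d,p)//B3LYP-D3(BJ)/def2-SVP gives a barrier, counted from the reactant at its lowest located minimum, that is 1.4 kcal/mol lower, in electronic energy in the gas phase.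

One question remains: where does the step lead, once the former H8 is bonded to C1? The path ends with a reaction energy of -32.1 kcal/mol at ωB97M-V/def2-TZVP//B3LYP-D3(BJ)/def2-SVP in the gas phase, in electronic energy, between the minima at the two ends of the path. The calculation also returns a reaction energy of -31.8 kcal/mol at B3LYP-D3(BJ)/def2-SVP in the gas phase, in electronic energy, between the minima at the two ends of the path.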